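`c1ccc(-[c:9]2nc[cH:3][n:7][n:5]2)cc1.Cl[C:8]#[CH:1]`

Two bonds have to be made, C9-C8 and C3-C1, and two have to be broken, C9-N5 and N7-C3, in the reaction `c1ccc(-[c:9]2nc[cH:3][n:7][n:5]2)cc1.Cl[C:8]#[CH:1]>>Cl[c:8]1[c:9](-c2ccccc2)nc[cH:3][cH:1]1.[N:7]#[N:5]`. As drawn, from left to right, this step is a Diels-Alder reaction of a triazine or pyridazine with an alkyne in which dinitrogen leaves in the same kinetic step. From the saddle point the path followed at this level leads down to the aromatic ring and dinitrogen and passes the bicyclic adduct's geometry without stopping at a minimum. The left side holds two molecules. One is a triazine, a six-membered ring of three carbon and three nitrogen atoms, with a phenyl group on one of its carbons. In that ring, C9 carries the phenyl group and stands between N5 and an unlabelled ring nitrogen. N5 is bonded to N7 and N7 to C3. C3 carries a hydrogen atom and is bonded to an unlabelled ring carbon, which also carries a hydrogen atom and is bonded to the unlabelled nitrogen. The other molecule is chloroethyne, a two-carbon alkyne in which C8 carries the chlorine atom and C1 the hydrogen atom, with a triple bond between them. The right side also holds two molecules. One is dinitrogen, made up of N5 and N7 joined by a triple bond. The other is a pyridine, a six-membered ring of one nitrogen and five carbon atoms, with a chlorine atom and a phenyl group on neighbouring ring carbons. Read from its ring nitrogen, the pyridine runs through C9 with the phenyl group, C8 with the chlorine atom, C1 and C3 with a hydrogen atom each, and the unlabelled carbon. Both levels are run on one set of geometries, from B3LYP-D3(BJ)/def2-SVP; reaction energies are differences between the separate, relaxed molecules of the two sides; the energies are electronic, in the gas phase. The reaction energy of this step is -100.9 kcal/mol at B3LYP-D3(BJ)/def2-SVP, -103.8 kcal/mol at ωB97M-V/def2-TZVP; the shift is -2.9 kcal/mol. Over 156 counted steps of this class, the median shift is -2.1 kcal/mol, with eight of ten between -3.2 kcal/mol and -1.1 kcal/mol; among those counted, this step lies inside that span. Given a further step of the class, take 2.1 kcal/mol off its reaction energy at B3LYP-D3(BJ)/def2-SVP to estimate the one at ωB97M-V/def2-TZVP, with a margin of 1.1 kcal/mol, that span's farthest reach from its median; it is the shift's spread that the margin measures: how near either level comes to the true value is another matter. This step by the rule: -100.9 kcal/mol less 2.1 kcal/mol comes to -103.0 kcal/mol; the value computed at ωB97M-V/def2-TZVP is -103.8 kcal/mol; the two values lie 0.8 kcal/mol apart, inside the margin.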